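We put the step on the board: `[cH:9]1c2n(c(n([n:6]1)CC)=O)c(nc2C)C(C)C.C=C[CH2:5][Br:4]>>c1(C(C)C)n2c(c(n1)C)[cH:9][n+:6]([CH2:5]C=C)n(CC)c2=O.[Br-:4]`. C5 carries Br4 and sits next to a carbon-carbon double bond. N6 is a ring nitrogen, and its neighbours in the ring are C9, which bears a hydrogen, and the nitrogen carrying the ethyl group. That ethyl-bearing nitrogen is also bonded to the carbonyl carbon. Two bonds change as drawn: N6-C5 forms and C5-Br4 breaks. We have two neutral molecules on the left, and on the right a cation with the positive charge drawn on N6, beside a bromide anion. As drawn, the step is a halide displacement at carbon by the ring nitrogen of a pyridine-type heteroarene.

We turn to what a forecaster would expect from these structures alone. The forecaster reasoned that N6 would be only a moderate nucleophile in an electron-poor ring. It argued that the need to separate charge would push the barrier up. It expected the neighbouring double bond to pull the barrier down, and it thought the polarisable bicyclic system would help as well. The forecaster pictured a late transition state with C5-Br4 well stretched and N6-C5 substantially developed.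

Now we go to the calculated structures. Take the carbon-bromine bond: the calculation gives C5-Br4 of length 1.96 Å at the start of the path. The next picture shows lengths of 1.85 Å for N6-C5 and 2.62 Å for C5-Br4 in the transition structure. Beside these we set N6-C5 at 1.48 Å in the path's last minimum. For the forming bond, the blind guess of 2.05 Å for N6-C5 in the transition structure is 0.20 Å longer than the calculated value. The forecast of 2.50 Å for C5-Br4 is 0.12 Å shorter than the calculated value.

Bond orders (Wiberg) and charges are from GFN2-xTB. On that measure we read a bond order of 0.44 for N6-C5 in the transition state beside a bond order of 0.38 for C5-Br4. Inside the ring we read a bond order of 1.58 for N6-C9. Which way does charge go between the two molecules? The substrate has given up charge at the transition state, and the allyl bromide has taken up charge at the transition state.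

Now we ask how high the step is. The source of structures and energies is the neural network potential OrbMol v2. Numbers mean gas-phase electronic energy, measured from the two partners' complex, unless said otherwise. For this step we have a barrier that comes to 41.1 kcal/mol. The blind guess of 25.0 kcal/mol for the barrier lies 16.1 kcal/mol under the calculated value. The path was traced from a single initial conformer. The potential imitates ωB97M-V with def2-TZVPD.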